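To answer your question on how this ruthenium hydride treats the ketone, begin with the groups next to the metal:

`Cc1c([C:3](C)=[O:1])nnc2c(C(N)=O)ncn12.[RuH2:6]<-1<-2(<-[C-]#[O+])<-[P](C)(CC[NH:4]2CC[P]1(C)C)C>>Cc1c([C@@H:3](C)[O-:1])nnc2c(C(N)=O)ncn12.[RuH+:6]<-1<-2(<-[P](CC[NH:4]2CC[P]1(C)C)(C)C)<-[C-]#[O+]`

The ligands on Ru6 at the start include carbon monoxide and an amine pincer with two dimethylphosphino arms. Ru6 carries H6 and a second hydride, and N4 of the pincer carries H4. Both geometries and energies were obtained with OrbMol v2, which is a neural network potential. In the drawing an arrow marks a bond for which the ligand gives both electrons. At the start the two drawn molecules make up a single complex. The other partner is a ketone: O1 sits on C3, and C3 bears a methyl group and a fused ring system rich in nitrogen, which also carries a primary amide. The drawing shows a hydride transfer from ruthenium to a carbonyl carbon, which gives an ion pair. As the drawing has it, C3-H6 forms, and Ru6-H6 breaks.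

The forecaster had the structures, the type of step, the method and a remark on the start, and no number. The forecaster judged that H6 probably sat opposite the other hydride, which gave it a long, weakened bond to Ru6 and made it strongly hydridic, with carbon monoxide withdrawing some density without stopping this. It reasoned that the electron-poor fused ring made the ketone unusually electrophilic and spread the negative charge building on O1. It expected H4 to bond to O1 as charge gathered, lowering the saddle point and holding the ion pair together, with H4 staying on N4. The forecaster judged charge separation in the gas phase costly, but reasoned that ions in contact, and a vacant metal site partly stabilised by the alkoxide or the new carbon-hydrogen bond, kept the step only mildly uphill. It reasoned that the barrier stayed moderate, as the hydrogen bond only partly compensated for the charge separation at the saddle point. It expected a fairly balanced saddle point, with C3-H6 still well stretched and Ru6-H6 only a little extended.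

Now turn to the calculation. OrbMol v2 aims to copy ωB97M-V/def2-TZVPD, and a small network trained at that level on similar steps corrected its electronic energies. The electronic energies contain no zero-point energy, while a hydrogen moves in this step. The zero is the first minimum, with gas-phase electronic energy. The step makes a climb of 5.5 kcal/mol to the saddle point. The start is one located arrangement of the partners, in one conformer, which need not be the lowest. The guess for the barrier, 9.0 kcal/mol, turned out 3.5 kcal/mol too high. Counted from the start, the final form is 2.0 kcal/mol lower. On the end minus the start the forecaster named 4.0 kcal/mol, which is 6.0 kcal/mol too high. The step ends at an ion pair, in which O1 is held by H4 on N4. The drawing leaves it out, but at the end H6 is still held by Ru6 as well.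

Next comes the geometry, with the moving hydrogen first. C3-H6 is 1.68 Å at the transition state, and Ru6-H6 comes to 1.76 Å at the saddle point. On C3-H6 at the saddle the forecaster named 1.62 Å, which is 0.06 Å too short. On Ru6-H6 at the transition state the forecaster offered 1.82 Å, which is 0.06 Å too long. The angle Ru6-H6-C3 measures 150° in the transition state. The amine hydrogen takes part as well: at the saddle point O1···H4 reads 1.81 Å, and N4-H4 is 1.03 Å in the transition structure. At the transition state the angle N4-H4-O1 comes to 164°. For the two frames around the transfer, O1-C3 is 1.25 Å in the transition structure, and at the transition state Ru6-N4 measures 2.18 Å. No bond lengths are given for the start and the end, as too few were checked. Only this step of the cycle was calculated.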